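Right, eyes on the board. Start with the alkene `CC(C)(C)[CH:9]=[C:5](C)C`: C5 carries two methyl groups, and C9 carries one hydrogen and a tert-butyl group. Its partner in this comparison, `C[C:5](C)=[CH:9]CC#N`, has the two methyl groups on C5 as well, and C9 now carries a cyanomethyl group in place of the tert-butyl group. Each alkene meets `[CH:1]#[N+:8][NH-:3]`, and for the tert-butyl member the whole reaction is drawn as `[CH:1]#[N+:8][NH-:3].CC(C)(C)[CH:9]=[C:5](C)C>>CC(C)(C)[C@@H:9]1[CH:1]=[N:8][NH:3][C:5]1(C)C`. What has to happen? Two bonds form, C1-C9 and N3-C5, and a ring closes. Where is the change, then? It sits directly on C9, an atom that gains a bond.

What would you expect from these structures alone? The forecaster reasoned that the tert-butyl group would get in the way of C1 on its approach. It judged that this group would do nothing electronically to help the alkene. The forecaster argued that the cyanomethyl group would be slim and that its methylene could turn the cyano group aside. It thought that the cyano group would draw electron density through the methylene and would improve the match with C1. The forecaster concluded that both effects should point one way and that the cyanomethyl member should have the lower barrier. It guessed the size of the gap as well.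

The setting, unless another is named: electronic energy, ωB97M-V/def2-TZVP//B3LYP-D3(BJ)/def2-SVP, the gas phase, with a barrier measured from the separated molecules. On the order of the two members, the blind forecast that the cyanomethyl member would have the lower barrier holds: the barrier in electronic energy above the separated molecules at ωB97M-V/def2-TZVP//B3LYP-D3(BJ)/def2-SVP in the gas phase for the cyanomethyl member, 8.5 kcal/mol, is lower than that for the tert-butyl member, 10.0 kcal/mol. The blind forecast of 3.0 kcal/mol for the gap by which the cyanomethyl member would lie below the other, both barriers taken in electronic energy above the separated molecules at ωB97M-V/def2-TZVP//B3LYP-D3(BJ)/def2-SVP in the gas phase, came out 1.5 kcal/mol too large, which counts as a hit. How do you state the effect of the change? The barrier in electronic energy above the separated molecules at ωB97M-V/def2-TZVP//B3LYP-D3(BJ)/def2-SVP in the gas phase of the tert-butyl member lies 1.5 kcal/mol above that of the cyanomethyl member. And with the method used for the geometries? The barrier in electronic energy above the separated molecules at B3LYP-D3(BJ)/def2-SVP in the gas phase for the cyanomethyl member, 4.7 kcal/mol, is lower than that for the tert-butyl member, 6.4 kcal/mol.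

Now go to each member's transition state. Which distance do you look at now? Take the bond that forms at the carbon carrying the varied group: C1-C9 at the transition state of the tert-butyl member, 2.22 Å, is shorter than that bond at the transition state of the cyanomethyl member, 2.28 Å. Then comes the other new bond, at the carbon with the two methyl groups: N3-C5 at the transition state of the cyanomethyl member, 2.40 Å, is shorter than that bond at the transition state of the tert-butyl member, 2.53 Å.

Now a word on charges: the bond orders are of Wiberg's kind, in the IAO basis and the charges are IAO charges, at B3LYP-D3(BJ)/def2-SVP. Take N3, the atom that bonds to C5 in this step: the charge on N3 at the transition state of the cyanomethyl member, -0.37 e, is more positive than that at the transition state of the tert-butyl member, -0.40 e. What about the carbons? The two members are about the same in the charge on C1, the charge on C9 and the charge on C5, all at the transition state. And where on the path do these saddle points sit? The transition state is early in both members. Where does each step end? The reaction energy in electronic energy between the separate, relaxed molecules of the two sides at ωB97M-V/def2-TZVP//B3LYP-D3(BJ)/def2-SVP in the gas phase for the cyanomethyl member, -68.9 kcal/mol, and that for the tert-butyl member, -68.4 kcal/mol, are about the same.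

And the C1-C9 distance at the transition state: does it go along with the barrier here?

In this pair the lower barrier in electronic energy above the separated molecules at ωB97M-V/def2-TZVP//B3LYP-D3(BJ)/def2-SVP in the gas phase goes with the longer C1-C9 distance at the transition state.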